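The bonds I have to make and break can be read straight from the drawing: `CC(=O)O/[CH:2]=[CH:6]/[CH:9]=[CH2:5].FC[CH:7]=[O:1]>>CC(=O)O[C@@H:2]1[CH:6]=[CH:9][CH2:5][O:1][C@@H:7]1CF`. Two bonds form, C2-C7 and C5-O1. The carbonyl bond C7-O1 drops to a single bond. Along the four-carbon chain, C2-C6 drops to a single bond, C9-C5 drops to a single bond, and C6-C9 rises to a double bond. C2 carries the acetoxy group and C5 is the open methylene end. C7 is the aldehyde carbon, with O1 as its oxygen, and it carries the fluoromethyl group. The product ring has six atoms: C2, C6, C9, C5, O1 and C7.

The step drawn here, read from left to right, is a hetero-Diels-Alder reaction of a diene with a heterodienophile.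

The saddle point in the calculation is the endo one, and its reacting atoms form a ring of six. Anyone planning this step wants one figure for how hard it is, and one figure raises questions. How high is the barrier? What is it counted from? How far does it move when the method changes?

Unless something else is named, barriers are counted from the separated molecules and given in electronic energy, in the gas phase, at ωB97M-V/def2-TZVP//B3LYP-D3(BJ)/def2-SVP. For this endo saddle point the calculation finds a barrier of 23.5 kcal/mol in electronic energy above the separated molecules at ωB97M-V/def2-TZVP//B3LYP-D3(BJ)/def2-SVP in the gas phase.

A second starting point is the complex that the two partners form. Counted from there, the same saddle point has a barrier of 27.2 kcal/mol in electronic energy above the complex of the two partners at ωB97M-V/def2-TZVP//B3LYP-D3(BJ)/def2-SVP in the gas phase. The distance between the two starting points also has a figure of its own, taken with the method used for the geometries. Counted from the complex of the two partners the barrier in electronic energy at B3LYP-D3(BJ)/def2-SVP in the gas phase is 6.6 kcal/mol higher than counted from the separated molecules. One caution: in a basis of this size each partner borrows the other's basis functions once the two are close, which lowers the complex and the transition state by a few kcal/mol against the separated molecules (basis-set superposition).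

Now the method. The structures stay as they are, and only the energy calculation on them changes. On the geometries optimised at B3LYP-D3(BJ)/def2-SVP, the saddle point's and those of the minima on both sides, the barrier in electronic energy above the separated molecules in the gas phase comes to 16.6 kcal/mol at B3LYP-D3(BJ)/def2-SVP, 23.1 kcal/mol at M06-2X/def2-TZVP, 25.7 kcal/mol at ωB97X-D/def2-TZVP and 23.5 kcal/mol at ωB97M-V/def2-TZVP. Two of these figures can be held against the one from the geometry's own method. From B3LYP-D3(BJ)/def2-SVP to M06-2X/def2-TZVP//B3LYP-D3(BJ)/def2-SVP the barrier, counted from the separated molecules, rises by 6.5 kcal/mol; both barriers are in electronic energy in the gas phase. Likewise, from B3LYP-D3(BJ)/def2-SVP to ωB97X-D/def2-TZVP//B3LYP-D3(BJ)/def2-SVP the barrier, counted from the separated molecules, rises by 9.1 kcal/mol; both barriers are in electronic energy in the gas phase.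

Where does the step lead, once the ring is closed? The step has a reaction energy that comes to -20.4 kcal/mol in electronic energy between the minima at the two ends of the path at B3LYP-D3(BJ)/def2-SVP in the gas phase. The path shows a reaction energy that comes to -23.5 kcal/mol in electronic energy between the minima at the two ends of the path at ωB97M-V/def2-TZVP//B3LYP-D3(BJ)/def2-SVP in the gas phase.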